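In `CC[N+:2](=[CH2:3])[O-:8].C[C:5](CO)=[CH2:4]>>CC[N:2]1[CH2:3][CH2:4][C@:5](C)(CO)[O:8]1` the bonds to be made are C3-C4 and O8-C5. As drawn, from left to right, this step is a 1,3-dipolar cycloaddition of a nitrone to an alkene. On the left stand two separate molecules. The nitrone `[CH2:3]=[N+:2]([O-:8])CC` has an ethyl group on N2, which carries the formal positive charge, while O8 carries the formal negative charge and C3 is a methylene end doubly bonded to N2. The alkene `[CH2:4]=[C:5](C)CO` has a methylene end at C4, and its other alkene carbon, C5, bears a methyl group and a hydroxymethyl group, whose hydroxyl group stands one carbon away from C5. No bond breaks. C3-N2 drops to a single bond, and C4-C5 drops to a single bond. On the right stands one neutral molecule, `CC[N:2]1[CH2:3][CH2:4][C@:5](C)(CO)[O:8]1`, with a saturated ring of five atoms. In that ring N2 is bonded to C3, C3 to C4, C4 to C5, C5 to O8, and O8 to N2. Neither N2 nor O8 bears a formal charge on this side. C5 has four different substituents here, namely O8, C4, the methyl group and the hydroxymethyl group, and the product is drawn with one defined configuration at that carbon. Electronic energies in the gas phase are used throughout; one set of geometries, optimised at B3LYP-D3(BJ)/def2-SVP, serves both levels; reaction energies are differences between the separate, relaxed molecules of the two sides. At B3LYP-D3(BJ)/def2-SVP this step's reaction energy is -35.4 kcal/mol; at ωB97M-V/def2-TZVP it is -38.6 kcal/mol; that is a shift of -3.2 kcal/mol. In this class, with 482 steps counted, the shift has its median at -3.8 kcal/mol; -6.0 kcal/mol to -2.4 kcal/mol holds eight of ten; this step is among those counted and lies inside that span. As to a further step of the class, the reaction energy at ωB97M-V/def2-TZVP is estimated as the one at B3LYP-D3(BJ)/def2-SVP less 3.8 kcal/mol, with a margin of 2.2 kcal/mol (how far the span above reaches from its median); that margin is on the change of level alone. This step by the rule: -35.4 kcal/mol less 3.8 kcal/mol comes to -39.2 kcal/mol, where ωB97M-V/def2-TZVP gives -38.6 kcal/mol; 0.6 kcal/mol apart, inside the margin.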